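What could the forecaster see, and what was hidden? It had the drawn structures, the list of changing bonds and the method; it had no number at all. The reactant is `[H]/[N:5]=[NH+:2]/[C-:8](N=C(C)C)[CH3:7]` and the product is `CC(C)=N[C:8]([NH:2][NH2:5])=[CH2:7]`. As drawn, C8 carries a formal negative charge and N2 a formal positive one, and the product is neutral. H7 sits on the methyl carbon C7. C7-H7 breaks and N5-H7 forms. The reacting atoms C7, C8, N2, N5 and H7 make a ring of five atoms at the transition state.

What did the forecaster make of this? The forecaster reasoned that cancelling the two formal charges would release a great deal of energy. It reasoned that the saddle point should therefore come early. The breaking bond was expected to be only slightly stretched, and the forming bond was expected to be still long. The forecaster thought that a ring of five would bend the transfer and cost something. It reasoned that the loss of charge separation should outweigh that cost, so the climb was expected to be moderate.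

What has to be known to test this? To begin with, the geometry at the saddle point. The calculation gives N5-H7 at 1.36 Å and C7-H7 at 1.43 Å at the transition state. For reference, it gives C7-H7 measuring 1.10 Å at the reactant end of the path, and N5-H7 measuring 1.02 Å at the product end of the path. Is this motion really the transfer of H7? The calculation finds a single imaginary frequency of 1725i cm-1, and of the stretching of the two forming and breaking bonds in the imaginary mode, N5-H7 makes up 53%.

How far has each bond changed? Bond orders speak to that, and their meaning has to be fixed: the charges are IAO charges and the bond orders are of Wiberg's kind, in the IAO basis, at B3LYP-D3(BJ)/def2-SVP. The calculation gives a bond order of 0.46 for N5-H7 at the transition state and a bond order of 0.46 for C7-H7. For two of the bonds between the heavy atoms of the ring, it gives a bond order of 1.23 for C8-C7 and a bond order of 1.14 for N2-N5. On progress, the two forming and breaking bonds have made 50% of their change in bond order on average. According to the calculation, C7-H7 and N5-H7 are about equally far along at the transition state, and the path has a single stage.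

How high is the climb, and counted from where? The convention comes before the number: barriers are counted from the minimum at the reactant end of the path; unless something else is named they are given in electronic energy, in the gas phase, at M06-2X/def2-TZVP//B3LYP-D3(BJ)/def2-SVP. The calculation gives a barrier of 28.7 kcal/mol in electronic energy above the minimum at the reactant end of the path at M06-2X/def2-TZVP//B3LYP-D3(BJ)/def2-SVP in the gas phase. How much does the step release? The calculation gives a reaction energy of -8.3 kcal/mol in electronic energy between the minima at the two ends of the path at M06-2X/def2-TZVP//B3LYP-D3(BJ)/def2-SVP in the gas phase.

Now the items one by one. On the forming bond: the blind forecast of 1.38 Å for N5-H7 at the transition state came out 0.02 Å too long, which counts as a hit. On the breaking bond: the forecast of 1.32 Å for C7-H7 came out 0.11 Å too short, which counts as a hit. On the place of the saddle point along the path: the blind forecast that the transition state would be early does not hold: the transition state is central. On the barrier: the blind forecast of 17.0 kcal/mol for the barrier in electronic energy above the minimum at the reactant end of the path at M06-2X/def2-TZVP//B3LYP-D3(BJ)/def2-SVP in the gas phase came out 11.7 kcal/mol too low.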